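At the reactant end of the path, before any bond has started to change, the step as drawn reads `COc1cccc([C@@:1]2(C)[CH:5]=[CH:7][CH2:8][S:9]2(=O)=O)c1>>COc1cccc(/[C:1](C)=[CH:5]\[CH:7]=[CH2:8])c1.O=[S:9]=O`. As drawn, from left to right, this step is a cheletropic loss of sulfur dioxide from a 3-sulfolene to a diene.

The reactant, `COc1cccc([C@@:1]2(C)[CH:5]=[CH:7][CH2:8][S:9]2(=O)=O)c1`, is one molecule built around a five-membered ring of C1, C5, C7, C8 and S9. S9 is the ring's sulfur atom: it is bonded to C1 and to C8, and it carries two oxygen atoms, each by a double bond. C1 is a quaternary ring carbon, drawn as a stereocentre. Its four bonds go to S9, to C5, to a methyl group and to an aryl ring, and that aryl ring bears a methoxy group meta to the point of attachment. C8, on the other side of the sulfur, is a methylene carbon with two hydrogens, bonded to S9 and to C7. C5 and C7 are joined by the ring's one double bond, and each holds one hydrogen. The two carbons on sulfur thus differ as drawn: C1 bears the methyl group and the aryl ring, C8 bears hydrogens alone. C5 has C1 as its neighbour in the ring, and C7 has the methylene carbon C8.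

On the product side stand two molecules. One is sulfur dioxide, `O=[S:9]=O`, which holds S9 and its two oxygen atoms. The other is the diene `[CH2:8]=[CH:7]/[CH:5]=[C:1](/C)c1cccc(OC)c1`, an open chain of C1, C5, C7 and C8. In this chain C1 still carries the methyl group and the aryl ring, and C8 has become a methylene end.

Between the two sides lie five bond changes, all in the same step. C1-S9 breaks. C8-S9 breaks. C1-C5 rises to a double bond, C7-C8 rises to a double bond, and C5-C7 drops to a single bond. No bond forms between atoms that were apart in the reactant, and no hydrogen moves: C5 and C7 each keep their one hydrogen, and C8 keeps its two. The four ring carbons stay bonded in one chain, and S9 leaves with its two oxygen atoms.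

How far a bond has come means the share that it has made of its change in Wiberg bond order between the path's two ends; energies are electronic, at B3LYP-D3(BJ)/def2-SVP, in the gas phase, counted from the minimum at the reactant end of the path. The step has a barrier of 17.6 kcal/mol and a reaction energy of -0.9 kcal/mol. The saddle point in numbers: C1-S9 2.49 Å (bond order 0.24) and C8-S9 2.23 Å (bond order 0.39). On the mean the two breaking bonds have come 58% of their way at the saddle point; the 408 steps of its class computed alike show a median of 54%, eight of ten between 50% and 58%: this step lies at the upper edge of that span, within a point of its end. Up to a reaction energy of +1.1 kcal/mol, their median, these steps make up the half with the lower reaction energies, with saddle points at a median of 54%; the other half at 55%: within a point of each other: in this class the two halves do not part; this step is of the half with the lower reaction energies. Over 87 classes computed alike the classes' saddle points lie at a median of 27% in the most downhill third of the classes, by their median reaction energies (-107.9 kcal/mol to -31.5 kcal/mol), of 39% in the middle third and of 51% in the third at the uphill end (-9.5 kcal/mol to +39.7 kcal/mol); this step's class, at +1.1 kcal/mol, stands in the last third; for related steps textbooks know this direction, the more downhill the earlier the saddle point, as the Hammond postulate. Eight of ten or more of the steps of this step's class keep within 4 points of its median; allow for as much on a next step of the class. With the geometries unchanged, a better level, ωB97M-V/def2-TZVP, gives this step a barrier of 31.6 kcal/mol and a reaction energy of +10.8 kcal/mol. In electronic energy the step is therefore uphill, not downhill. At ωB97M-V/def2-TZVP the median reaction energy for this step's class would be about +14 kcal/mol in place of +1.1 kcal/mol.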